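`C[C:4]1=[CH:12]C=[C:5](C(=O)C(F)(F)F)[CH2:1][CH2:8]1.[CH2:9]=[CH2:7]`

H1-C1 and C8-H8 have to be broken, H1-C9 and H8-C7 have to be made, and the reaction as drawn is `C[C:4]1=[CH:12]C=[C:5](C(=O)C(F)(F)F)[CH2:1][CH2:8]1.[CH2:9]=[CH2:7]>>C[c:4]1[cH:12]c[c:5](C(=O)C(F)(F)F)[cH:1][cH:8]1.[CH3:9][CH3:7]`. The step drawn here, read from left to right, is a transfer of two hydrogens from a dihydroarene to an alkene, drawn as one step. The dihydroarene `C[C:4]1=[CH:12]C=[C:5](C(=O)C(F)(F)F)[CH2:1][CH2:8]1` is a six-membered carbon ring with two adjacent saturated members, C1 and C8. C1 bears H1 and one further hydrogen, and C8 bears H8 and one further hydrogen. The other four ring carbons carry a conjugated pair of double bonds: C4-C12 is one, and the other runs from the unlabelled ring carbon beside C12 to C5. C4 bears a methyl group and is bonded to C8. C5 bears a trifluoroacetyl group and is bonded to C1, which places the two substituents para to each other. The other molecule, `[CH2:9]=[CH2:7]`, is ethene: C9 and C7 are joined by a double bond, and each bears two hydrogens. The two hydrogens that change partner sit on adjacent ring carbons, and the two carbons that receive them are the ends of one double bond. In the same step C9-C7 drops to a single bond, and C1-C8 gains double-bond character. What is new in `C[c:4]1[cH:12]c[c:5](C(=O)C(F)(F)F)[cH:1][cH:8]1` is a benzene ring, in which C1 and C8 each bear one hydrogen. In `[CH3:9][CH3:7]`, ethane, C9 now bears the former H1 and C7 bears the former H8, with three hydrogens on each carbon. Both barriers start from the separated molecules; B3LYP-D3(BJ)/def2-SVP is the level of geometries, harmonic frequencies and energies alike; the gases are ideal, 1 atm each, 298.15 K; in this class two molecules meet at the saddle point. The Gibbs free energy of activation is the electronic barrier plus the changes in zero-point energy and thermal enthalpy, plus the entropy term, which is minus the temperature times the change in entropy. This step's correction, +8.5 kcal/mol, is the barrier in free energy, 31.1 kcal/mol, less the electronic barrier, 22.6 kcal/mol. The entropy term alone comes to +11.9 kcal/mol: at the saddle point two molecules move as one unit, and free motion has turned into vibration. The class is counted over 50 steps: their median correction is +8.7 kcal/mol, and four in five of them fall between +8.4 kcal/mol and +9.8 kcal/mol; the step told here lies inside that range. With 8.7 kcal/mol added, the electronic barrier met the barrier in free energy within 1.1 kcal/mol in at least four of five counted steps; the same serves for a further step of the class. Tried on this step: 22.6 kcal/mol and 8.7 kcal/mol add up to 31.3 kcal/mol; the calculation gives 31.1 kcal/mol: 0.2 kcal/mol off, inside the margin.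

How often such an estimate holds was counted on some computed cases of the class; for further cases it may hold less often.

On the same geometries the more reliable ωB97M-V/def2-TZVP gives this step an electronic barrier of 33.5 kcal/mol.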